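The reactant `C[C:7]1(C)[C:4](=O)[NH:8][CH:5]1O` is a four-membered lactam ring. Going round it, C7 carries two methyl groups, C4 is the carbonyl carbon, N8 bears one hydrogen, and C5 bears a hydrogen and a hydroxyl group. The products are the enol `C[C:7](C)=[CH:5]O` and isocyanic acid, `[NH:8]=[C:4]=O`. To reach them, C7-C4 breaks and C5-N8 breaks. C7-C5 rises to a double bond, and N8-C4 rises to a double bond. The four reacting atoms are the ring atoms themselves, so the ring is cut across into two two-atom fragments.

From the structures alone, a forecaster reasoned about what each partial cleavage would leave. It reasoned that stretching C5-N8 should put positive character on C5, where the lone pair of the hydroxyl oxygen could donate. The negative character on N8 was expected to be spread over the neighbouring carbonyl group. Stretching C7-C4 would instead leave a tertiary carbanion at C7 and an acylium-like centre at C4, which the forecaster judged the worse pairing. The forecaster concluded that C5-N8 would change before C7-C4. The forecaster inferred from this sequence that the path would run in two stages through a single saddle point. It reasoned that the cleavage of C7-C4 and the flattening of the fragments should come after the saddle, so the transition state was expected to be late, a mistaken inference, since changes left until after the saddle argue for an earlier transition state. The forecaster thought that the ring bond from C5 to the amide nitrogen would be given up with scant compensating bond formation at the saddle, so the barrier should be high.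

Two conventions come before the path is followed. For what comes next, by bond order is meant the Wiberg bond order in the IAO basis. As for the energies, energies are given in electronic energy at B3LYP-D3(BJ)/def2-SVP in the gas phase, unless something else is named, and a barrier is counted from the minimum at the reactant end of the path.

The place to look near the reactant end is the pair of ring bonds that are to be cut. There, 23% into the stretch of the path in which the bonds change, the electronic energy at B3LYP-D3(BJ)/def2-SVP in the gas phase stands at 28.0 kcal/mol above the minimum at the reactant end of the path; C7-C4 is 1.55 Å long (bond order 0.85), C5-N8 is 1.97 Å long (0.61). The sequence of the two cleavages is settled by the whole path: the blind forecast that C5-N8 would change before C7-C4 along the path holds: along the path C7-C4 lags behind C5-N8.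

The next question is where the top of the profile lies and how high it is. The calculation gives a barrier in electronic energy above the minimum at the reactant end of the path at B3LYP-D3(BJ)/def2-SVP in the gas phase that comes to 41.2 kcal/mol. A single-point energy on the same geometries yields a barrier in electronic energy above the minimum at the reactant end of the path at ωB97M-V/def2-TZVP//B3LYP-D3(BJ)/def2-SVP in the gas phase that comes to 44.5 kcal/mol. In terms of magnitude, the blind forecast of 48.0 kcal/mol for the barrier in electronic energy above the minimum at the reactant end of the path at B3LYP-D3(BJ)/def2-SVP in the gas phase lies 6.8 kcal/mol over the calculated value. The location of the saddle is read from the progress of the bond changes, and the transition state lies at 58% of the stretch of the path in which the bonds change. The blind forecast that the transition state would be late holds: judged by how far the bond changes have come, the transition state is late.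

Beyond the saddle the carbon-carbon bond of the ring is the one to watch, alongside what remains of the contact between C5 and N8. On the product side, 73% into the stretch of the path in which the bonds change, the electronic energy at B3LYP-D3(BJ)/def2-SVP in the gas phase stands at 38.4 kcal/mol above the minimum at the reactant end of the path; C7-C4 is 1.96 Å long (bond order 0.36), C5-N8 is 2.55 Å long (0.03). What remains is the question whether the two cleavages divide the path into separate phases: the blind forecast that the path would run in two stages does not hold: along the path the bonds change in one stage.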